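How far along its path does the saddle point of this step lie, and where does that place the step among others of its class?

The groups at the reacting atoms can be read off the reaction as drawn, `C/[N+:7]([CH2-:3])=[CH:6]/C#N.C[C:9](C#N)=[CH2:4]>>C[N:7]1[CH2:3][C@:9](C)(C#N)[CH2:4][C@@H:6]1C#N`. As drawn, from left to right, this step is a 1,3-dipolar cycloaddition of an azomethine ylide to an alkene.

The ylide is a chain of three atoms that carries the formal charges. C3 is a methylene end with a formal negative charge. N7, in the middle, has a formal positive charge and a methyl group, and it is joined to C6 by a double bond. C6, at the other end, has one hydrogen and a cyano group. The methyl group on N7 therefore stands next to both ends of the chain, and one cyano group stands directly on one of those ends.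

The alkene has two reacting carbons. C4 is a methylene end, and C9 carries a methyl group and a cyano group.

Two bonds form, and no bond breaks. C6-C4 forms as a new bond between the cyano-bearing end of the ylide and the methylene end of the alkene. C3-C9 forms as a new bond between the methylene end of the ylide and the alkene carbon that holds the methyl and cyano groups. In the same step C4-C9 drops to a single bond.

The product is a five-membered ring of one nitrogen and four carbons, running N7, C3, C9, C4, C6 and back to N7. It has no formal charges. N7 keeps its methyl group and has single bonds to C3 and C6. C9 now has four different neighbours: C3, C4, a methyl group and a cyano group. C6 has four as well: N7, C4, a cyano group and a hydrogen. Both centres are drawn with a defined configuration. C3 and C4 are the two methylene links of the ring, and C4 stands between the two carbons that hold cyano groups. Both cyano groups and both methyl groups come through the step unchanged.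

The transition state of this step has the exo shape, and its path was followed down to both ends.

How far a bond has come means the share that it has made of its change in Wiberg bond order between the path's two ends; energies are electronic, at B3LYP-D3(BJ)/def2-SVP, in the gas phase, counted from the complex of the two partners. The step has a barrier of 6.2 kcal/mol and a reaction energy of -41.1 kcal/mol. The saddle point has C6-C4 at 2.32 Å (bond order 0.33) and C3-C9 at 2.44 Å (bond order 0.25). On the mean the two forming bonds have come 29% of their way at the saddle point; the 258 steps of its class computed alike show a median of 27%, eight of ten between 20% and 30%: this step lies at the upper edge of that span, within a point of its end. Of these steps the half with a reaction energy of -43.0 kcal/mol or under has its saddle points at a median of 26%, the other half at 27%: within a point of each other: in this class the two halves do not part; this step is of the less downhill half. From class to class: of the 87 classes computed alike, the third whose median reaction energies are the most downhill (-107.9 kcal/mol to -31.5 kcal/mol) has its classes' saddle points at a median of 27%, the middle third 39%, the third at the uphill end (-9.5 kcal/mol to +39.7 kcal/mol) 51%; this step's class, at -43.0 kcal/mol, is of the first third; for related steps textbooks know this direction, the more downhill the earlier the saddle point, as the Hammond postulate. A next step of this step's class has 7 points to allow for around the class's median: eight of ten or more of its steps keep within that. With the geometries unchanged, a better level, ωB97M-V/def2-TZVP, gives this step a reaction energy of -50.7 kcal/mol. At ωB97M-V/def2-TZVP the median reaction energy for this step's class would be about -52 kcal/mol in place of -43.0 kcal/mol.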